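As drawn, the open cation `[CH2:8]=[CH:2][CH+]/[CH:4]=[CH:6]/[Br:3]` carries a bromine on C6, one end of its chain, while the other end, C8, is an unsubstituted methylene. C4 stands next to C6 and C2 next to C8, and the formal charge sits on the unlabelled carbon between C2 and C4. Joining the two ends gives `[Br:3][C@H:6]1[CH:4]=C[CH+:2][CH2:8]1`, a five-membered ring. C8-C6 forms, while C8-C2 and C4-C6 each drop to a single bond, the bond between C4 and the unlabelled carbon rises to a double bond, and the bromine stays on C6.

From these structures, the forecaster reasoned that the closure should be downhill, since a new carbon-carbon sigma bond would be gained at the cost of one pi bond. It reasoned that the bromine would work against this. Bromine should conjugate with the cationic system in the reactant, and it should only withdraw inductively in the product. That change should reduce the energy released and should also raise the barrier. The reactant would also need a U-shaped conformation to reach the transition state, and the lowest minimum was expected to be a more extended shape, which would add to a barrier counted from it. The forecaster concluded that the reaction energy should be negative.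

Turning to the energies, what follows is electronic energy at ωB97M-V/def2-TZVP on geometries from B3LYP-D3(BJ)/def2-SVP in the gas phase wherever nothing else is named, with each barrier counted from the reactant at its lowest located minimum. For the ring closure, the calculation gives a 12.8 kcal/mol barrier in electronic energy above the reactant at its lowest located minimum at ωB97M-V/def2-TZVP//B3LYP-D3(BJ)/def2-SVP in the gas phase. On the height of the saddle point, the blind forecast of 19.0 kcal/mol for the barrier in electronic energy above the reactant at its lowest located minimum at ωB97M-V/def2-TZVP//B3LYP-D3(BJ)/def2-SVP in the gas phase lies 6.2 kcal/mol over the calculated value. Across the whole step, the calculation finds a reaction energy in electronic energy between the separate, relaxed molecules of the two sides at ωB97M-V/def2-TZVP//B3LYP-D3(BJ)/def2-SVP in the gas phase that comes to -11.3 kcal/mol. The blind forecast of -9.0 kcal/mol for the reaction energy in electronic energy between the separate, relaxed molecules of the two sides at ωB97M-V/def2-TZVP//B3LYP-D3(BJ)/def2-SVP in the gas phase lies 2.3 kcal/mol over the calculated value.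

One saddle point carries several barriers, and the barrier in electronic energy above the reactant at its lowest located minimum in the gas phase, always with the saddle point and the minima on both sides as optimised at B3LYP-D3(BJ)/def2-SVP, comes to 16.9 kcal/mol at B3LYP-D3(BJ)/def2-SVP, 18.4 kcal/mol at B3LYP/6-31G(d), 16.1 kcal/mol at B3LYP-D3(BJ)/6-31G(d), 17.0 kcal/mol at B3LYP-D3(BJ)/def2-TZVP and 12.8 kcal/mol at ωB97M-V/def2-TZVP. Set against B3LYP-D3(BJ)/def2-SVP, B3LYP/6-31G(d)//B3LYP-D3(BJ)/def2-SVP raises the barrier, counted from the reactant at its lowest located minimum, by 1.4 kcal/mol, both in electronic energy in the gas phase. Next in line, set against B3LYP-D3(BJ)/def2-SVP, B3LYP-D3(BJ)/6-31G(d)//B3LYP-D3(BJ)/def2-SVP moves the barrier, counted from the reactant at its lowest located minimum, by 0.9 kcal/mol, which counts as about the same, both in electronic energy in the gas phase. Finally, set against B3LYP-D3(BJ)/def2-SVP, B3LYP-D3(BJ)/def2-TZVP//B3LYP-D3(BJ)/def2-SVP moves the barrier, counted from the reactant at its lowest located minimum, by 0.1 kcal/mol, which counts as about the same, both in electronic energy in the gas phase.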